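Start with the drawing: `O=c1o[cH:9][cH:8][cH:7][c:3]1F.FC(F)(F)c1ccc([C:2]#[CH:4])cc1>>O=C1O[C@@H:9]2[CH:8]=[CH:7][C@@:3]1(F)[C:2](c1ccc(C(F)(F)F)cc1)=[CH:4]2`. The ring partner is `O=c1o[cH:9][cH:8][cH:7][c:3]1F`, and fluorine sits on C3, next to the ring carbonyl. C9 is the ring carbon bonded to the ring oxygen. The alkyne partner `[CH:4]#[C:2]c1ccc(C(F)(F)F)cc1` brings C2 and C4. C4 carries a hydrogen, and C2 carries the 4-(trifluoromethyl)phenyl group. Two bonds form, C3-C2 and C9-C4.

The one change is on C2: the second reaction uses `C#C[Si](C)(C)C`, with a trimethylsilyl group in place of the aryl ring. The varied group therefore stands directly on an atom that gains a bond, and that atom bonds to the fluorine-bearing carbon.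

The forecaster reasoned that an aryl ring conjugated with the triple bond would spread out charge and radical character gathering on C2. The trifluoromethyl group was thought to reinforce this by pulling electron density through the ring. The trimethylsilyl group should offer no comparable help at C2. The forecaster argued that a trimethylsilyl group would also sit awkwardly close to the fluorine and the carbonyl, and that a flat aryl ring could rotate out of the way. The forecaster concluded that the aryl member would have the lower barrier, and it guessed a definite gap between the two.

For the energies from here on, energies are given in electronic energy at ωB97M-V/def2-TZVP//B3LYP-D3(BJ)/def2-SVP in the gas phase, unless something else is named, and a barrier is counted from the separated molecules. The blind forecast that the 4-(trifluoromethyl)phenyl member would have the lower barrier does not hold: the barrier in electronic energy above the separated molecules at ωB97M-V/def2-TZVP//B3LYP-D3(BJ)/def2-SVP in the gas phase for the 4-(trifluoromethyl)phenyl member, 20.7 kcal/mol, is higher than that for the trimethylsilyl member, 19.3 kcal/mol. On the size of the gap, the blind forecast of 3.0 kcal/mol for the gap by which the 4-(trifluoromethyl)phenyl member would lie below the other, both barriers taken in electronic energy above the separated molecules at ωB97M-V/def2-TZVP//B3LYP-D3(BJ)/def2-SVP in the gas phase, came out 4.4 kcal/mol too large. Set side by side, the barrier in electronic energy above the separated molecules at ωB97M-V/def2-TZVP//B3LYP-D3(BJ)/def2-SVP in the gas phase of the 4-(trifluoromethyl)phenyl member lies 1.4 kcal/mol above that of the trimethylsilyl member. With the energies taken at the level of the geometries, the barrier in electronic energy above the separated molecules at B3LYP-D3(BJ)/def2-SVP in the gas phase for the 4-(trifluoromethyl)phenyl member, 14.1 kcal/mol, is higher than that for the trimethylsilyl member, 12.7 kcal/mol.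

Now the transition states. Charges are IAO charges and bond orders are Wiberg bond orders in the IAO basis, at B3LYP-D3(BJ)/def2-SVP. The group stands on C2. The bond to ask about next is C3-C2, and in the optimised structures C3-C2 at the transition state of the 4-(trifluoromethyl)phenyl member, 2.60 Å, is longer than that bond at the transition state of the trimethylsilyl member, 2.43 Å. The other new bond is C9-C4, where C9-C4 at the transition state of the 4-(trifluoromethyl)phenyl member, 1.97 Å, is shorter than that bond at the transition state of the trimethylsilyl member, 2.06 Å. Taking each member in turn, at the transition state of the 4-(trifluoromethyl)phenyl member, C9-C4 is further along than C3-C2, and C9-C4 is further along than C3-C2 at the transition state of the trimethylsilyl member. As for the place on the path, the transition state is early in both members.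

At the carbon that carries the group, the charge on C2 at the transition state of the 4-(trifluoromethyl)phenyl member, -0.01 e, is more positive than that at the transition state of the trimethylsilyl member, -0.31 e. Across the other reacting carbons, the two members are about the same in the charge on C3, the charge on C9 and the charge on C4, all at the transition state. At the product end of the step, the reaction energy in electronic energy between the separate, relaxed molecules of the two sides at ωB97M-V/def2-TZVP//B3LYP-D3(BJ)/def2-SVP in the gas phase for the 4-(trifluoromethyl)phenyl member, -39.6 kcal/mol, is lower than that for the trimethylsilyl member, -36.5 kcal/mol.

Does the C9-C4 distance at the transition state go along with the barrier in this pair?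

In this pair the lower barrier in electronic energy above the separated molecules at ωB97M-V/def2-TZVP//B3LYP-D3(BJ)/def2-SVP in the gas phase goes with the longer C9-C4 distance at the transition state.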